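`[CH2:1]=[N+:5]=[N-:2].C[C:9]([N+](=O)[O-])=[CH2:3]`

Two new bonds have to be made here: C1-C3 forms and N2-C9 forms. Nothing is cut outright. The partners are diazomethane, `[CH2:1]=[N+:5]=[N-:2]`, and the nitroalkene `C[C:9]([N+](=O)[O-])=[CH2:3]`. C1 is the methylene end of the diazo compound, N5 the middle nitrogen with the formal positive charge, N2 the outer nitrogen with the formal negative charge. In the alkene, C3 is the unsubstituted methylene carbon, while C9 holds both the methyl group and the nitro group. The product is `C[C@@:9]1([N+](=O)[O-])[N:2]=[N:5][CH2:1][CH2:3]1`, a five-membered ring in which C9 is bonded to N2 and C3 is bonded to C1.

The drawn structures show what the old bonds do. C1-N5 drops to a single bond. C3-C9 drops to a single bond. At the transition state the reacting atoms C1, N5, N2, C9 and C3 make up a ring of five atoms.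

That leaves a chemist with practical questions. How high is the climb? Where on the path does the transition state lie? Do the two new bonds change side by side, or one after the other?

Two conventions are needed to follow the path. For the energies, barriers are counted from the complex of the two partners; unless something else is named they are given in electronic energy, in the gas phase, at B3LYP-D3(BJ)/def2-SVP. For the bonding, the bond orders are of Wiberg's kind, in the IAO basis.

Start at the reactant end and look at the two gaps that have to close, from the methylene carbon of the diazo compound to the methylene carbon of the alkene, and from the outer nitrogen to the substituted carbon: 2% into the stretch of the path in which the bonds change, the electronic energy at B3LYP-D3(BJ)/def2-SVP in the gas phase stands at 4.5 kcal/mol above the complex of the two partners; C1-C3 is 2.63 Å long (bond order 0.08), N2-C9 is 2.75 Å long (0.04).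

Next, the top of the hill. In the calculation, the transition state lies at 34% of the stretch of the path in which the bonds change. The computed path shows a barrier of 11.3 kcal/mol in electronic energy above the complex of the two partners at B3LYP-D3(BJ)/def2-SVP in the gas phase. A single-point energy on the same geometries yields a barrier of 13.5 kcal/mol in electronic energy above the complex of the two partners at ωB97M-V/def2-TZVP//B3LYP-D3(BJ)/def2-SVP in the gas phase.

Now the question of order. Is there any resting place between the two bond formations? According to the computed profile, the path has a single stage. As for the sequence within it, along the path N2-C9 lags behind C1-C3. To pin that down, C1-C3 is half changed at 39% of the stretch of the path in which the bonds change, and N2-C9 is half changed at 63% of that stretch.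

What remains is the product end. The thing to look at there is the ring itself, and again the same two contacts, the carbon-carbon one and the nitrogen-carbon one at the centre that holds the nitro group: 99% into the stretch of the path in which the bonds change, the electronic energy at B3LYP-D3(BJ)/def2-SVP in the gas phase stands at 24.2 kcal/mol below the complex of the two partners; C1-C3 is 1.55 Å long (bond order 0.98), N2-C9 is 1.66 Å long (0.84).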